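Start with what the drawing shows. The reactant `COC(OC)[C@:3]1(F)[CH:2]=[CH:1][C:9]1=O` is a four-membered ring holding a ketone. The carbonyl carbon C9 is bonded to C1 and to C3, while C1 and C2 carry the ring double bond. C3 bears two groups: a fluorine and a dimethoxymethyl group, the acetal carbon with its two methoxy oxygens. The Z-alkene path is drawn from the mirror-image form, `COC(OC)[C@@]1(F)C=CC1=O`, but either enantiomer can take either the E-alkene or the Z-alkene path.

What has to change? The reaction is `COC(OC)[C@:3]1(F)[CH:2]=[CH:1][C:9]1=O>>COC(OC)/[C:3](F)=[CH:2]\[CH:1]=[C:9]=O`. C9-C3 breaks, C9-C1 rises to a double bond, C2-C3 rises to a double bond, and C1-C2 drops to a single bond. Both paths share this list, and the ring opens to a chain ending in a ketene unit. The fork must then lie somewhere else: which group on C3 ends up on the same side of the new double bond as C1? The E-alkene path leads to `COC(OC)/[C:3](F)=[CH:2]\[CH:1]=[C:9]=O`, with the dimethoxymethyl group on the C1 side. The Z-alkene path leads to `COC(OC)/C(F)=C/C=C=O`, with the fluorine on that side.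

From the structures alone, the forecaster reasoned that the ring would unfold with one group on C3 turning inward and the other outward. On the E-alkene path the acetal group would turn inward and the fluorine outward, and on the Z-alkene path the two would swap. A substituent with filled lone pairs was expected to prefer the outward turn. The forecaster thought that an outward lone pair would mix favourably with the breaking bond, while an inward one would meet it in repulsive overlap. It reasoned that fluorine would show this most strongly, and that its small size would give the inward path no help. The forecaster judged that the acetal group would act as an alkyl-type group, and that its inward turn would carry a penalty on the E-alkene path. It argued that this penalty would be smaller than the one for an inward fluorine. The forecaster expected that the E-alkene path would have the lower barrier, and it guessed a size for the gap.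

What follows is electronic energy at ωB97M-V/def2-TZVP on geometries from B3LYP-D3(BJ)/def2-SVP in the gas phase wherever nothing else is named, with each barrier counted from the reactant at its lowest located minimum. The blind forecast that the E-alkene path would have the lower barrier holds: the barrier in electronic energy above the reactant at its lowest located minimum at ωB97M-V/def2-TZVP//B3LYP-D3(BJ)/def2-SVP in the gas phase on the E-alkene path, 28.0 kcal/mol, is lower than that on the Z-alkene path, 36.6 kcal/mol. As for the size of the gap, the blind forecast of 7.0 kcal/mol for the gap by which the E-alkene path would lie below the other, both barriers taken in electronic energy above the reactant at its lowest located minimum at ωB97M-V/def2-TZVP//B3LYP-D3(BJ)/def2-SVP in the gas phase, came out 1.6 kcal/mol too small, which counts as a hit.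

Stated as a single difference, the barrier in electronic energy above the reactant at its lowest located minimum at ωB97M-V/def2-TZVP//B3LYP-D3(BJ)/def2-SVP in the gas phase of the Z-alkene path lies 8.6 kcal/mol above that of the E-alkene path. On these barriers, the E-alkene path is favoured over the Z-alkene path, of the paths computed.

At each transition state, how far has the one bond that breaks travelled? By bond order is meant the Wiberg bond order in the IAO basis, at B3LYP-D3(BJ)/def2-SVP. For C9-C3, the two paths are about the same in the C9-C3 distance and the share of its change in bond order that C9-C3 has made, all at the transition state.

A careful reader will ask for one more pair of barriers. The barrier in electronic energy above the reactant at its lowest located minimum at B3LYP-D3(BJ)/def2-SVP in the gas phase on the Z-alkene path, 33.5 kcal/mol, is higher than that on the E-alkene path, 24.3 kcal/mol.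

What remains to be known is where the two products stand relative to their reactant. The reaction energy in electronic energy between the separate, relaxed molecules of the two sides at ωB97M-V/def2-TZVP//B3LYP-D3(BJ)/def2-SVP in the gas phase on the E-alkene path, -2.5 kcal/mol, is higher than that on the Z-alkene path, -4.9 kcal/mol.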